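Here is the step: `[Pd+:3]([c:6]1cc(O)c2C(=O)C(=C(O)C(c2c1O)=O)O)(<-[P:1](C(C)(C)C)(C(C)(C)C)c1ccccc1-c1ccccc1)<-[OH:2][B-:4](O)([c:5]1ccc(F)cc1)O>>[Pd:3]([c:6]1cc(c2c(c1O)C(C(O)=C(O)C2=O)=O)O)(<-[OH:2][B:4](O)O)(<-[P:1](c1c(-c2ccccc2)cccc1)(C(C)(C)C)C(C)(C)C)[c:5]1ccc(F)cc1`. I walk it from the fluorine end of the boronate arm. The fluorine sits on an aryl ring, and that ring is attached through C5 to B4. B4 also holds hydroxyl groups and O2, and it carries a formal negative charge. O2 keeps its hydrogen and gives both electrons to Pd3, which is the arrow in the drawing. C5 already touches Pd3 at the start, though the drawing shows no bond between the two. Pd3 carries a formal positive charge and holds C6, a carbon of a benzene ring with hydroxyl groups, fused to a ring with ketone groups. The last group on the metal is P1. The phosphine is biphenylyl di-tert-butylphosphine, bound through P1. In the final drawing B4 and Pd3 carry no charge, and O2 stays on the metal. What happens here is a transmetalation from a bound boronate. The bond Pd3-C5 is completed, and C5-B4 is lost. The origin of both energies and geometries is OrbMol v2, a neural network potential.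

The forecaster, with only the drawing in hand, saw a cationic palladium held by a strongly donating phosphine, with the boronate tethered through oxygen as an internal anion and C5 already leaning into the open site. That pre-organisation left only a short slide of C5 from loose contact to real bond, through a small ring of palladium, oxygen, boron and carbon. The tetrahedral boron made C5 nucleophilic, the fluorine hardly mattered, and the electron-poor aryl at C6 kept palladium electrophilic while loosening the oxygen across the metal from it. The forecaster therefore placed the cost mainly in stretching C5-B4 as boron began to flatten, and called the barrier modest. The saddle point was pictured as early to central, with the new bond still unfinished. Losing the charge separation and gaining a strong palladium-carbon bond and a trigonal boron were weighed against a weak boric acid donor and a strained aryl opposite phosphine, and the balance was judged clearly downhill.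

Now the calculation. This is a single step of the cycle, from a complex treated as already formed. Geometry comes ahead of energy here. At the top of the barrier C5 stands opposite P1, and O2 opposite C6. The angle C6-Pd3-O2 reads 165° at the top of the barrier, against 168° in the starting form and 167° in the final form. The angle C5-Pd3-O2 is 69° in the starting form, 80° at the top of the barrier and 87° in the final form. Pd3-C5 measures 2.13 Å at the top of the barrier, against 2.35 Å in the starting form and 2.02 Å in the final form. In the starting form C5-B4 is 1.65 Å, at the top of the barrier 1.99 Å. At the top of the barrier B4-O2 stands at 1.47 Å; it is 1.55 Å in the starting form and 1.39 Å in the final form. In the starting form Pd3-O2 is 2.11 Å, at the top of the barrier 2.15 Å. Against those figures, the forecast stands like this: the guess for the forming bond at the saddle point, 2.25 Å, lay 0.12 Å too long, and for the breaking bond at the transition state the forecast came to 1.90 Å, 0.09 Å too short. The potential imitates ωB97M-V in def2-TZVPD. Now the energy profile. The measure is gas-phase electronic energy, from the starting minimum. The path passes through a saddle point 10.7 kcal/mol above the start. The path started from one starting conformer. The guess of 10.0 kcal/mol for the barrier lay 0.7 kcal/mol too low. Counted from the start, the final form is 4.4 kcal/mol lower. The final form faces a return barrier of 15.1 kcal/mol. The guess for end minus start, -16.0 kcal/mol, was 11.6 kcal/mol too low.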